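In `C(c1c(C(=O)c2ccc(-n3c(ncc3)C)cc2)n(C(=O)CC)[c:1](n1)[O-:9])C.C[CH2:5][Br:8]>>C(n1[c:1]([O:9][CH2:5]C)nc(c1C(=O)c1ccc(-n2c(ncc2)C)cc1)CC)(=O)CC.[Br-:8]` the bonds at stake are O9-C5, which forms, and C5-Br8, which breaks. In the substrate O9 is bonded to C1 of the ring and carries the negative charge; C5 is the methylene carbon of the bromoethane, bonded to Br8. As drawn, the step is a halide displacement at carbon by an aryloxide. One saddle point stands between the two sides, and a careful reader asks what a single number for it can mean. How high is it? In which kind of energy? Counted from what?

Nothing can be quoted until the terms are fixed, and they are these: energies are gas-phase electronic energy, measured from the isolated molecules, unless noted. The source of both geometries and energies is the neural network potential OrbMol v2.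

What does the bare electronic energy say? This step has a barrier of 10.5 kcal/mol above the isolated molecules, in electronic energy. The path began from a single initial conformer.

Is that the number to keep once vibrations and the standard state enter? The next kind of energy to ask about is free energy, with its low modes treated after Grimme. In that treatment the entropy of each vibration lies between that of a harmonic oscillator and that of a free rotor, the softer vibrations lying closer to the rotor, while zero-point energy and enthalpy stay harmonic. The same saddle point then stands at a barrier of 23.3 kcal/mol above the separate molecules, in free energy (1 atm, 298 K, low modes treated after Grimme). Between the two kinds, free energy in place of electronic energy raises the barrier measured from the separated molecules by 12.8 kcal/mol.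

One question is open: what else can serve as the zero for two partners? The second count gives a barrier of 21.0 kcal/mol above the complex of both partners, in electronic energy. Laid beside the opening number, counting from the two partners' complex instead of the separated molecules puts 10.5 kcal/mol on the electronic barrier. The free energy on this second count comes to a barrier of 22.1 kcal/mol above the partners' complex, in free energy. The potential approximates ωB97M-V/def2-TZVPD.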